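`CC(=O)O/[CH:2]=[CH:6]\[CH2:7][O:5][CH:8]=[CH2:3]`

Which bonds change in this step, and where does its computed barrier stand among those of its class?

An acetoxy group sits on C2, one end of the double bond C2-C6, in the reactant `CC(=O)O/[CH:2]=[CH:6]\[CH2:7][O:5][CH:8]=[CH2:3]`, and it stands cis to C7 across that bond as drawn. C7, the methylene carbon next to C6, carries the ether oxygen O5, and O5 carries a vinyl group made up of C8 and C3, with C3 as its methylene end. The product is `CC(=O)O[C@@H:2]([CH2:3][CH:8]=[O:5])[CH:6]=[CH2:7]`. The step drawn here, read from left to right, is a Claisen-type [3,3]-sigmatropic rearrangement of an allyl vinyl or allyl aryl ether, sulfide or amine.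

The new carbon-carbon bond C3-C2 forms between the two ends of this chain of six atoms, and O5-C7 breaks. C8-O5 rises to a double bond, which makes C8 an aldehyde carbon, and C3-C8 drops to a single bond. C7-C6 rises to a double bond and C6-C2 drops to a single bond. In the product, C2 is a stereocentre drawn as one configuration; it bears the acetoxy group, the new vinyl group of C6 and C7, and the methylene carbon C3, which links it to C8. At the saddle point the reacting atoms form a ring of six atoms, a chair.

Barriers are heights above the reactant at its lowest located minimum; the barriers told here are electronic energies, all at B3LYP-D3(BJ)/def2-SVP; nothing was optimised in a solvent model: the gas-phase geometries are kept, and the energy in such a model is computed on them as they are. This step's barrier stands at 27.6 kcal/mol in the gas phase and at 26.9 kcal/mol in a conductor-like polarizable continuum model of toluene; the shift with the change of medium is -0.7 kcal/mol. Among the steps counted for the class, 2,229 in all, the same change of medium shifts the barrier by -0.6 kcal/mol in the median, and by -1.1 kcal/mol to -0.1 kcal/mol in eight of ten; this step belongs to those counted and lies within that span. For a further step that belongs to this class, the barrier in the conductor-like model of toluene is estimated as the one in the gas phase less 0.6 kcal/mol; the margin on that is 0.5 kcal/mol, the farthest that the span runs from its median; such a margin leaves the continuum model's own error aside; with 0.5 kcal/mol of margin on 0.6 kcal/mol, eight cases of ten share the sign of the shift, while its size runs from -1.1 kcal/mol to -0.1 kcal/mol. For the step at hand, 27.6 kcal/mol less 0.6 kcal/mol gives 27.0 kcal/mol; computed in the conductor-like model of toluene, the barrier is 26.9 kcal/mol; the gap, 0.1 kcal/mol, lies inside the margin; had nothing been taken off, 0.7 kcal/mol would lie between the two.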